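Bonds to make and break, by atom label, are read off `CC(C)C/[C:8]([CH-:9][N+:3]#[C:4]C)=[N:7]\C>>CC(C)C[c:8]1[cH:9][n:3][c:4](C)[n:7]1C`. The step drawn here, read from left to right, is a ring closure of a C-imidoyl nitrile ylide to an imidazole. One bond has to be made, C4-N7, and none is broken. The reactant is an open chain: a methyl group on C4, then C4 triple-bonded to N3, N3 bonded to C9, C9 bonded to C8, and C8 double-bonded to N7, which carries a second methyl group. N3 bears the formal plus charge and C9, with its one hydrogen, the formal minus charge. C8 also carries the isobutyl group, whose methylene end is attached to C8 and leads to a carbon with two methyl groups. C4-N7 closes a five-membered ring of N7, C4, N3, C9 and C8, and the product is an imidazole with no formal charge. C4-N3 is a triple bond in the reactant and a double bond in the product as drawn. C9-C8 rises to a double bond. C8-N7 drops to a single bond. Barriers are told in electronic energy, at B3LYP-D3(BJ)/def2-SVP; as its zero a barrier has the reactant at its lowest located minimum; nothing was optimised in a solvent model: the gas-phase geometries are kept, and the energy in such a model is computed on them as they are. This step's barrier stands at 2.6 kcal/mol in the gas phase and at 3.6 kcal/mol in a conductor-like polarizable continuum model of acetonitrile; the shift with the change of medium is +1.0 kcal/mol. In the class as counted, 64 steps, the same change of medium shifts the barrier by +0.9 kcal/mol in the median, and by +0.4 kcal/mol to +1.3 kcal/mol in eight of ten; this step, itself counted, lies within that span. Should a further step of the class come up, its barrier in the gas phase plus 0.9 kcal/mol stands for the one in the conductor-like model of acetonitrile, plus or minus 0.5 kcal/mol, the span's greatest distance from the median; that margin is on the change of medium alone; the margin of this class is larger than half of its median shift (0.5 kcal/mol against 0.9 kcal/mol): in eight of ten counted steps the barrier shifts the same way, by +0.4 kcal/mol at one end and +1.3 kcal/mol at the other. On the present step 2.6 kcal/mol plus 0.9 kcal/mol comes out at 3.5 kcal/mol; computed in the conductor-like model of acetonitrile, the barrier is 3.6 kcal/mol, a distance of 0.1 kcal/mol, inside the margin; had nothing been added, 1.0 kcal/mol would lie between the two.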